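`[H]/N=C/[C:7](=C)[N+:4]#[C-:6]`

C7-C6 has to be made and C7-N4 has to be broken in `[H]/N=C/[C:7](=C)[N+:4]#[C-:6]>>[H]/N=C/[C:7](=C)[C:6]#[N:4]`. A carbon-carbon bond forms and a carbon-nitrogen bond breaks: this pattern the step shares with the other members of its class, steps that start from one molecule, all from a public data set, all recomputed at one level. Of a structure only the changing bonds, and which of them have an atom in common, decide on membership; 10 non-hydrogen atoms is the largest member's size.

The reactant is a small open chain of six non-hydrogen atoms, with no ring in it. C7 is a carbon with three neighbours and no hydrogen of its own. One neighbour is a methylene end, joined to C7 by a double bond. The second is a carbon bearing one hydrogen, and that carbon holds a double bond to a nitrogen that also bears a hydrogen. The chain from this nitrogen to the methylene end has its two double bonds separated by one single bond. The third neighbour of C7 is N4, the nitrogen of an isocyano group. N4 carries a formal positive charge and is tied by a triple bond to C6, which carries a formal negative charge and has no other neighbour. In the product, the new C7-C6 bond makes C6 the carbon of a cyano group: C6 now bears C7 and N4, N4 has C6 as its one neighbour, and both formal charges are gone.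

In this class one molecule passes through the saddle point; its barriers here are measured from the minimum at the reactant end of the path, at B3LYP-D3(BJ)/def2-SVP, on that level's own geometries and harmonic frequencies, the gas ideal at 1 atm, 298.15 K. To reach a free energy of activation the electronic barrier is corrected for zero-point energy, for thermal enthalpy and, through minus the temperature times its change, for entropy. This step has an electronic barrier of 41.8 kcal/mol; in free energy it stands at 40.2 kcal/mol: a correction of -1.6 kcal/mol. Four in five of 135 counted steps of the class show a correction from -3.1 kcal/mol to -0.2 kcal/mol, median -1.6 kcal/mol; this step's correction lies inside that range. With 1.6 kcal/mol taken off, the electronic barrier met the barrier in free energy within 1.5 kcal/mol in at least four of five counted steps; the same serves for a further step of the class. For this step the median correction gives 40.2 kcal/mol, the computed barrier 40.2 kcal/mol: a gap of 0.0 kcal/mol, inside the margin.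

How often such an estimate holds was counted on some computed cases of the class; for further cases it may hold less often.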